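`CC(=O)[C:6]#[N+:9][O-:7].C[C:2]#[C:5]C=O`

C6-C2 and O7-C5 are the two bonds you have to make in this reaction: `CC(=O)[C:6]#[N+:9][O-:7].C[C:2]#[C:5]C=O>>CC(=O)[c:6]1[n:9][o:7][c:5](C=O)[c:2]1C`. As drawn, from left to right, this step is a 1,3-dipolar cycloaddition of a nitrile oxide to an alkyne. What are you looking at on the left? The nitrile oxide is a chain of three atoms, C6, N9 and O7: C6 is triple-bonded to N9, N9 carries the formal positive charge, and O7, bonded to N9 alone, carries the formal negative charge. An acetyl group sits on C6. The alkyne has its triple bond between C2 and C5, with a methyl group on C2 and a formyl group on C5. And on the right? You find one neutral molecule, an isoxazole: a ring of five atoms in which the nitrogen and the oxygen are neighbours. What is gone? No link between atoms is lost. C6-N9 and C2-C5 are triple bonds on the left and ring bonds on the right, and the formal charges on N9 and O7 are gone. A reaction energy is the difference between the separate, relaxed molecules of the two sides; one set of geometries, optimised at B3LYP-D3(BJ)/def2-SVP, serves both levels; the comparison is of electronic energies in the gas phase. For this step the calculation gives a reaction energy of -77.8 kcal/mol at B3LYP/def2-SVP and of -84.7 kcal/mol at B3LYP-D3(BJ)/def2-SVP: a shift of -6.9 kcal/mol. Within the class, over 231 counted steps, the median shift is -7.0 kcal/mol and eight of ten fall between -8.5 kcal/mol and -5.4 kcal/mol; this step is among those counted and lies inside that span. Given a further step of the class, take 7.0 kcal/mol off its reaction energy at B3LYP/def2-SVP to estimate the one at B3LYP-D3(BJ)/def2-SVP; the margin is 1.6 kcal/mol, that span's farthest reach from its median; it is the shift's spread that the margin measures: how near either level comes to the true value is another matter. On this step: -77.8 kcal/mol less 7.0 kcal/mol gives -84.8 kcal/mol, where B3LYP-D3(BJ)/def2-SVP gives -84.7 kcal/mol; the difference, 0.1 kcal/mol, is inside the margin.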